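How close can someone get to the barrier and the transition state of this step from the drawn structures alone?

Let us begin with what the forecaster could see, and what not. The forecaster saw the structures, the bonds that change, the level and the medium, and it saw no number of the calculation. You can start from the same place. The reaction as drawn is `[CH3:6][OH:9].C[C@H](Oc1ccccc1)[CH:8]=[O:5]>>[CH2:6]=[O:9].C[C@H](Oc1ccccc1)[CH2:8][OH:5]`. The step drawn here, read from left to right, is an uncatalysed transfer of two hydrogens from an alcohol to a carbonyl group. Partner A is `[CH3:6][OH:9]`, which bears H9, H6, C6 and O9, and partner B is `C[C@@H]([CH:8]=[O:5])Oc1ccccc1`, which bears O5 and C8.

Now read the drawing slowly. H6 sits on C6 on the left and on C8 on the right. H9 sits on O9 on the left and on O5 on the right. Two bonds form, H6-C8 and H9-O5, and two break, H6-C6 and O9-H9. C6-O9 rises to a double bond, and C8-O5 drops to a single bond. The products are `C=O` and `C[C@@H]([CH2:8][OH:5])Oc1ccccc1`. The stereocentre next to C8 carries a methyl group, a phenoxy group and a hydrogen, and none of its bonds changes in the drawing.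

From there the forecaster built its picture. The forecaster pictured H6 moving as a hydride from C6 to C8, and it pictured H9 moving as a proton from O9 to O5. The forecaster reasoned that nothing would activate the carbonyl group and that C6 would be a poor source of hydride. It expected the barrier to stand above those of ordinary proton transfers. The forecaster reasoned that the aryloxy group would make C8 a somewhat better hydride acceptor and O5 a somewhat poorer proton acceptor. It thought the first effect would outweigh the second. The methyl group was thought to offset this in part. The forecaster expected the step as a whole to run somewhat uphill. That should shift the transition state slightly toward the product side and still leave it balanced. The forecaster pictured the hydride roughly midway between the two carbons, and it expected O9-H9 to be only moderately stretched. The forecaster concluded with a figure for the barrier and a length for each of the two bonds, and it expected a central transition state.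

That is the forecast. The calculation comes next, and we will take the geometry before any energy, going atom by atom. The calculation places H6-C6 at 1.11 Å at the reactant end of the path and O9-H9 at 0.97 Å. Take H6 between the two carbons: the optimised structure has H6-C6 at 1.35 Å at the transition state and H6-C8 at 1.33 Å. The forecast of 1.40 Å for H6-C8 turned out 0.07 Å too long, which counts as a hit. Take H9 between the two oxygens: the same structure has H9-O5 at 1.19 Å and O9-H9 at 1.20 Å. The forecast of 1.20 Å for O9-H9 turned out exactly right, which counts as a hit. The path then ends with H6-C8 at 1.11 Å at the product end of the path and H9-O5 at 0.97 Å.

Lengths are one measure, and the next measure needs a definition: bond orders are Wiberg bond orders in the IAO basis and charges are IAO charges, at B3LYP-D3(BJ)/def2-SVP. The bond order of H6-C8 at the transition state, 0.47, and that of H9-O5, 0.44, are about the same, and the bond order of H6-C6 at the transition state, 0.46, and that of O9-H9, 0.43, are about the same. The two carbon-oxygen bonds show a C6-O9 bond order of 1.35 at the transition state and a C8-O5 bond order of 1.31. Counted between the two ends of the path, the four forming and breaking bonds have made 51% of their change in bond order on average, and the structure has a synchronicity of 0.99 at the transition state. H6-C8, H9-O5, H6-C6 and O9-H9 are about equally far along at the transition state. Along the path the bonds change in one stage. On the look of the saddle point as a whole, the blind forecast that the transition state would be central holds: the transition state is central.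

Charges come next. On the carbonyl group of partner B the calculation starts from a charge of 0.28 e on C8 at the reactant end of the path and a charge of -0.37 e on O5. The same two atoms then carry a charge of 0.13 e on C8 at the transition state and a charge of -0.48 e on O5. Between the molecules, partner A has given up 0.22 e of charge at the transition state, and partner B has taken up 0.22 e of charge at the transition state. For the orbitals of the two partners, the gap from the HOMO of partner A to the LUMO of partner B at B3LYP-D3(BJ)/def2-SVP, 6.1 eV, is smaller than the gap from the HOMO of partner B to the LUMO of partner A at B3LYP-D3(BJ)/def2-SVP, 7.8 eV.

That leaves the cost of reaching this structure, and here one convention governs what follows. Unless something else is named, barriers are counted from the separated molecules and given in electronic energy, in the gas phase, at B3LYP-D3(BJ)/def2-TZVP//B3LYP-D3(BJ)/def2-SVP. Splitting that cost between the partners, the 48.4 kcal/mol of electronic energy to distort partner A, the 15.5 kcal/mol of electronic energy to distort partner B and the electronic interaction energy of -44.5 kcal/mol between them add up to the barrier of 19.4 kcal/mol in electronic energy above the separated molecules at B3LYP-D3(BJ)/def2-SVP in the gas phase. The electronic distortion energy of partner B at B3LYP-D3(BJ)/def2-SVP in the gas phase, 15.5 kcal/mol, is smaller than that of partner A, 48.4 kcal/mol. For the barrier itself, the calculation arrives at a 25.7 kcal/mol barrier at B3LYP-D3(BJ)/def2-TZVP//B3LYP-D3(BJ)/def2-SVP in the gas phase, in electronic energy, above the separated molecules. The blind forecast of 36.0 kcal/mol for the barrier in electronic energy above the separated molecules at B3LYP-D3(BJ)/def2-TZVP//B3LYP-D3(BJ)/def2-SVP in the gas phase turned out 10.3 kcal/mol too high.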